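The drawing is the one thing to trust at the outset: `C/[N:8]=[N+:6](\C)[N-:4]C(=O)C(F)(F)F.O=[N+]([O-])[CH:3]=[CH2:9]>>C[N:8]1[N:6](C)[N:4](C(=O)C(F)(F)F)[CH2:9][C@H:3]1[N+](=O)[O-]`. What sits on the reacting atoms? N8 carries a methyl group. N6, the middle nitrogen, carries a methyl group and a formal positive charge. N4 carries a trifluoroacetyl group and a formal negative charge. On the alkene, C3 bears the nitro group and C9 is a methylene end. Two bonds form, N8-C3 and N4-C9, while N8-N6 and C3-C9 each drop to a single bond. The step drawn here, read from left to right, is a 1,3-dipolar cycloaddition of an azimine to an alkene.

What could one foresee from this alone? The forecaster expected the electron-poor alkene to lower the barrier. It reasoned that a reactive, charge-separated dipole should lower it as well. The forecaster thought the charge matching of this pairing imperfect and expected that to push the barrier up. For the overall balance, the forecaster reasoned that trading two pi bonds for two sigma bonds should release energy. It also expected the neutralised dipole to help. Against this it expected costs from lone-pair repulsion among three adjacent nitrogens, a twisted trifluoroacetamide and the nitro group's lost conjugation.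

Before any number can mean anything, the terms have to be fixed: energies are given in electronic energy at ωB97M-V/def2-TZVP//B3LYP-D3(BJ)/def2-SVP in the gas phase, unless something else is named, and a barrier is counted from the separated molecules. How high, then, is the saddle point? The calculation gives a barrier of 2.7 kcal/mol in electronic energy above the separated molecules at ωB97M-V/def2-TZVP//B3LYP-D3(BJ)/def2-SVP in the gas phase. The blind forecast of 10.0 kcal/mol for the barrier in electronic energy above the separated molecules at ωB97M-V/def2-TZVP//B3LYP-D3(BJ)/def2-SVP in the gas phase came out 7.3 kcal/mol too high.

What does that bare figure leave out? Zero-point energy comes next, with a barrier of 4.6 kcal/mol in electronic energy with zero-point energy above the separated molecules at ωB97M-V/def2-TZVP//B3LYP-D3(BJ)/def2-SVP in the gas phase. Enthalpy follows, with a barrier of 3.8 kcal/mol in enthalpy above the separated molecules at ωB97M-V/def2-TZVP//B3LYP-D3(BJ)/def2-SVP in the gas phase. Free energy, treated harmonically, yields a barrier of 19.1 kcal/mol in free energy (harmonic, 1 atm) above the separated molecules at ωB97M-V/def2-TZVP//B3LYP-D3(BJ)/def2-SVP in the gas phase.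

Can soft vibrations be trusted as harmonic? The treatment of low modes after Grimme lets each vibration's entropy lie between that of a harmonic oscillator and that of a free rotor, the softer vibration standing closer to the rotor, while zero-point energy and enthalpy stay harmonic. Under that treatment the calculation reports a barrier of 19.1 kcal/mol in free energy (low modes after Grimme, 1 atm) above the separated molecules at ωB97M-V/def2-TZVP//B3LYP-D3(BJ)/def2-SVP in the gas phase. The standard state remains to be asked about. With it switched, the harmonic treatment yields a barrier of 17.2 kcal/mol in free energy (harmonic, 1 M) above the separated molecules at ωB97M-V/def2-TZVP//B3LYP-D3(BJ)/def2-SVP in the gas phase. The treatment of low modes then yields a barrier of 17.2 kcal/mol in free energy (low modes after Grimme, 1 M) above the separated molecules at ωB97M-V/def2-TZVP//B3LYP-D3(BJ)/def2-SVP in the gas phase.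

From where should the climb be counted? The two partners also form a complex, and from that minimum the calculation has a barrier of 12.8 kcal/mol in electronic energy above the complex of the two partners at ωB97M-V/def2-TZVP//B3LYP-D3(BJ)/def2-SVP in the gas phase. The same complex, with low modes treated as above, yields a barrier of 15.0 kcal/mol in free energy (low modes after Grimme, 1 atm) above the complex of the two partners at ωB97M-V/def2-TZVP//B3LYP-D3(BJ)/def2-SVP in the gas phase. How far apart do the two zeros lie? Counted from the complex of the two partners the barrier in electronic energy at B3LYP-D3(BJ)/def2-SVP in the gas phase is 14.8 kcal/mol higher than counted from the separated molecules. One caution: in a basis of this size each partner borrows the other's basis functions once the two are close, which lowers the complex and the transition state by a few kcal/mol against the separated molecules (basis-set superposition).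

And where does the step lead? The path closes with a reaction energy of -30.4 kcal/mol in electronic energy between the minima at the two ends of the path at ωB97M-V/def2-TZVP//B3LYP-D3(BJ)/def2-SVP in the gas phase. The geometry level has a reaction energy of -27.5 kcal/mol in electronic energy between the minima at the two ends of the path at B3LYP-D3(BJ)/def2-SVP in the gas phase. The two sides show a reaction energy of -44.8 kcal/mol in electronic energy between the separate, relaxed molecules of the two sides at ωB97M-V/def2-TZVP//B3LYP-D3(BJ)/def2-SVP in the gas phase. The blind forecast of -30.0 kcal/mol for the reaction energy in electronic energy between the separate, relaxed molecules of the two sides at ωB97M-V/def2-TZVP//B3LYP-D3(BJ)/def2-SVP in the gas phase came out 14.8 kcal/mol too high.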